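Start with what you can read off the drawing, `C[c:4]1[n:7][cH:3][cH:8][n:2][n:6]1.C1CC1[CH:9]=[CH2:11]>>C[C@@:4]12[N:7]=[CH:3][C@@H:8]([N:2]=[N:6]1)[C@@H:9](C1CC1)[CH2:11]2`: C4 carries a methyl group and stands between N6 and N7, C8 carries a hydrogen and stands between N2 and C3, C9 carries a cyclopropyl group and a hydrogen, and C11 is a methylene end. The step drawn here, read from left to right, is a Diels-Alder reaction of an azine with an alkene. What are the two molecules on the left? The azine, `C[c:4]1[n:7][cH:3][cH:8][n:2][n:6]1`, is a six-membered ring of three carbons and three nitrogens, with N6 and N2 as neighbours and N7 alone between C4 and C3. The alkene, `[CH2:11]=[CH:9]C1CC1`, is a cyclopropane ring bearing C9, and C9 is doubly bonded to C11. And on the right? The product, `C[C@@:4]12[CH2:11][C@H:9](C3CC3)[C@@H:8]([CH:3]=[N:7]1)[N:2]=[N:6]2`, is one bicyclic molecule in which C4 and C8 are the bridgeheads, joined by three bridges of two atoms each: N6 and N2, N7 and C3, C9 and C11. What is new? Two bonds form, C4-C11 and C8-C9, and the drawing breaks no bond outright. C11-C9 drops to a single bond. In the old ring, N6-N2 rises to a double bond and N7-C3 rises to a double bond as well, while C4-N6, C4-N7, N2-C8 and C3-C8 each drop to a single bond.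

Both levels are run on one set of geometries, from B3LYP-D3(BJ)/def2-SVP; the energies are electronic, in the gas phase; each reaction energy is taken between the separate, relaxed molecules of the two sides. This step's reaction energy is -13.9 kcal/mol at B3LYP-D3(BJ)/def2-SVP and -8.5 kcal/mol at B3LYP-D3(BJ)/def2-TZVP: a shift of +5.4 kcal/mol. Within the class, over 586 counted steps, the same change of level shifts the reaction energy by +6.0 kcal/mol in the median, by +5.1 kcal/mol to +7.5 kcal/mol in eight of ten; among those counted, this step lies inside that span. On a further step of the class, the reaction energy at B3LYP-D3(BJ)/def2-TZVP is estimated as the one at B3LYP-D3(BJ)/def2-SVP plus 6.0 kcal/mol, allowing 1.5 kcal/mol (how far that span reaches from its median); the margin is on the shift between the two levels alone, not on how accurate either level is. For this step the rule yields -13.9 kcal/mol plus 6.0 kcal/mol, that is -7.9 kcal/mol; the calculation at B3LYP-D3(BJ)/def2-TZVP has -8.5 kcal/mol, a gap of 0.6 kcal/mol, inside the margin. For steps of this kind the more reliable ωB97M-V/def2-TZVP puts the reaction energy about 10 kcal/mol lower than B3LYP-D3(BJ)/def2-TZVP does, which would make it about -18 kcal/mol for this step.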